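The bonds to be made in `Br[C:8]#[N+:2][O-:4].COC(=O)[C:3]#[C:1]c1ccccc1>>COC(=O)[c:3]1[c:8](Br)[n:2][o:4][c:1]1-c1ccccc1` are two, C8-C3 and O4-C1, and the drawing has none that breaks. As drawn, from left to right, this step is a 1,3-dipolar cycloaddition of a nitrile oxide to an alkyne. The left-hand molecule `[O-:4][N+:2]#[C:8]Br` is a chain of four atoms: bromine on C8, C8 triply bonded to N2, and N2 singly bonded to O4. N2 carries the formal positive charge and O4 the formal negative charge, and C8 has no other substituent. The second molecule, `COC(=O)[C:3]#[C:1]c1ccccc1`, has its triple bond between C3 and C1. C3 carries a methyl ester group, joined through the carbonyl carbon, and C1 carries an unsubstituted phenyl ring. Neither alkyne carbon bears hydrogen. On the right stands one molecule, `COC(=O)[c:3]1[c:8](Br)[n:2][o:4][c:1]1-c1ccccc1`, an isoxazole: a ring of five atoms that holds N2 and O4, bonded to each other, and three carbons, with no formal charge on N2 or O4. The new bond C8-C3 links the bromine-bearing carbon to the ester-bearing carbon, and the new bond O4-C1 links the oxygen to the phenyl-bearing carbon. Written with localised bonds, the ring has a double bond at C8-N2 and another at C3-C1, each of them triple on the left-hand side. Reaction energies are differences between the separate, relaxed molecules of the two sides; one set of geometries, optimised at B3LYP-D3(BJ)/def2-SVP, serves both levels; electronic energies in the gas phase are used throughout. The reaction energy of this step is -81.4 kcal/mol at B3LYP/def2-SVP, -89.9 kcal/mol at B3LYP-D3(BJ)/def2-SVP; the shift is -8.5 kcal/mol. For this class (231 counted steps), the shift has a median of -7.0 kcal/mol, eight of ten from -8.5 kcal/mol to -5.4 kcal/mol; this step, one of those counted, lies at the lower end of that span. Given a further step of the class, the estimate of the reaction energy at B3LYP-D3(BJ)/def2-SVP is the value at B3LYP/def2-SVP less 7.0 kcal/mol, with a margin of 1.6 kcal/mol, that span's farthest reach from its median; the margin is on the shift between the two levels alone, not on how accurate either level is. On this step: -81.4 kcal/mol less 7.0 kcal/mol gives -88.4 kcal/mol, where B3LYP-D3(BJ)/def2-SVP gives -89.9 kcal/mol, a gap of 1.5 kcal/mol, inside the margin.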